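The forecaster thought first of a ring contraction. The starting material `C=[C:4]1C[N:2]=[CH:1][O:6]1` is a five-membered ring in which C4 carries an exocyclic methylene group and is bonded to O6. The product `C=[C:4]1C[N:2]1[CH:1]=[O:6]` is a three-membered ring with a formyl group on N2. To get from one to the other, C4-O6 breaks and C4-N2 forms. In the drawings C1-N2 drops to a single bond and C1-O6 rises to a double bond. C4 therefore moves from oxygen to nitrogen across the unit made of N2, C1 and O6, and the reacting atoms close a ring of four atoms at the saddle point.

The forecaster reasoned that the small product ring with its exocyclic double bond should lie well above the relaxed five-membered ring in energy. From that it expected a late transition state, one that would look like the product. The forecaster argued that nothing from outside helps the shift, neither a nucleophile nor a base, and that the barrier should be large for that reason. It thought the unprotonated oxygen would be a poor leaving group. It reasoned that the nitrogen lone pair would have to be turned toward C4 through a bridged arrangement, with C4 expected to sit roughly between N2 and O6. Such a bridge should put both partial bonds at long and similar distances, and the forecaster guessed that the forming bond would be the slightly shorter of the two.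

Now to what the optimised structures give, starting with geometry. The bond to oxygen starts with C4-O6 at 1.39 Å at the reactant end of the path. At the saddle point the calculation finds C4-O6 at 2.41 Å at the transition state. On this distance, the forecast of 2.00 Å for C4-O6 came out 0.41 Å too short. The other partial bond comes in with C4-N2 at 2.11 Å, and it ends as C4-N2 at 1.37 Å at the product end of the path. The blind forecast of 1.95 Å for C4-N2 at the transition state came out 0.16 Å too short. The saddle point itself has a single imaginary frequency of 454i cm-1.

How far have the two bonds come at that point? A word on terms: by bond order is meant the Wiberg bond order in the IAO basis, by charge the IAO charge, at B3LYP-D3(BJ)/def2-SVP. The computed structure shows a bond order of 0.17 for C4-O6 at the transition state and a bond order of 0.40 for C4-N2. In terms of progress, C4-O6 has covered 84% of the way to its product bond order, while C4-N2 has covered 37% of the way to its product bond order. Over the pair, the two forming and breaking bonds have made 60% of their change in bond order on average. Regarding where the saddle point sits on the path, the blind forecast that the transition state would be late holds: the transition state is late.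

That leaves the height of the climb. For what follows, energies are given in electronic energy at M06-2X/def2-TZVP//B3LYP-D3(BJ)/def2-SVP in the gas phase, unless something else is named, and a barrier is counted from the minimum at the reactant end of the path. The two end points of the path are separated by a reaction energy in electronic energy between the minima at the two ends of the path at M06-2X/def2-TZVP//B3LYP-D3(BJ)/def2-SVP in the gas phase that comes to 26.2 kcal/mol. For the shift of C4 from O6 to N2 the calculation gives a barrier in electronic energy above the minimum at the reactant end of the path at M06-2X/def2-TZVP//B3LYP-D3(BJ)/def2-SVP in the gas phase that comes to 74.4 kcal/mol. As to that height, the blind forecast of 50.0 kcal/mol for the barrier in electronic energy above the minimum at the reactant end of the path at M06-2X/def2-TZVP//B3LYP-D3(BJ)/def2-SVP in the gas phase came out 24.4 kcal/mol too low.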